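At the reactant end of the path, before any bond has started to change, the two molecules of the reaction `COC(=O)[C:5]#[N+:1][S-:6].COC[C:8]1=[CH:4]CCC1>>COC[C@@:8]12CCC[C@@H:4]1[S:6][N:1]=[C:5]2C(=O)OC` are each intact. As drawn, from left to right, this step is a 1,3-dipolar cycloaddition of a nitrile sulfide to an alkene. The nitrile sulfide is a chain of three atoms, C5, N1 and S6. C5 is joined to N1 by a triple bond, and N1 is joined to S6. As drawn, N1 carries a formal positive charge and S6 a formal negative charge. C5 bears a methyl ester group, attached through its carbonyl carbon, and S6 is the bare end of the chain. The alkene is a cyclopentene with its double bond between C8 and C4. C8 bears a methoxymethyl group, attached through its methylene carbon, and a ring methylene group; it has no hydrogen. C4 bears one hydrogen and a ring methylene group. Three methylene groups in all complete the carbocycle from C4 round to C8.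

The step joins the ends of the chain to the two alkene carbons. C5-C8 forms between the ester-bearing carbon and the alkene carbon with the methoxymethyl group. S6-C4 forms between the sulfur and the alkene carbon with the hydrogen. C8-C4 drops to a single bond. C5-N1 is drawn as a triple bond in the reactant and as a double bond in the product. N1 and S6 remain bonded to each other, and the product is drawn with no formal charges.

The product is a bicyclic compound of two five-membered rings that share one bond. The new ring runs from C8 to C4, on to S6 and N1, then to C5 and back to C8. In this product C8 has four carbon neighbours: C4, C5, the methylene carbon of the methoxymethyl group and a ring methylene carbon. C4 has C8, S6, a ring methylene carbon and its hydrogen. C5 keeps the ester group, which now stands on the atom next to the one bearing the methoxymethyl group. C8 and C4 are drawn with a defined configuration in the product.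

How far a bond has come means the share that it has made of its change in Wiberg bond order between the path's two ends; energies are electronic, at B3LYP-D3(BJ)/def2-SVP, in the gas phase, counted from the complex of the two partners. This step's barrier is 11.3 kcal/mol and its reaction energy -39.9 kcal/mol. The saddle point in numbers: C5-C8 2.27 Å (bond order 0.26) and S6-C4 2.79 Å (bond order 0.24). 26%: so far, on the mean, the two forming bonds have come at the saddle point; over 410 steps of the class, computed alike, the median is 27%, and the middle eight tenths run from 22% to 32%: this step lies inside that span. Of these steps the half with a reaction energy of -33.6 kcal/mol or under has its saddle points at a median of 26%, the other half at 29%: in this class the bonds have come less far at the saddle points of the more downhill steps; this step is of the more downhill half. Its class beside two others computed alike, in the order of their median reaction energies; each gives that median and the median of how far the bonds have come at the saddle points: this step's class, 410 steps: -33.6 kcal/mol, 27%; a [3,3]-sigmatropic rearrangement of an allylic cyanate or thiocyanate to an isocyanate or isothiocyanate, 162 steps: -29.8 kcal/mol, 38%; a loss of dinitrogen from a 2,5-disubstituted tetrazole to a nitrile imine, 74 steps: +20.4 kcal/mol, 68%. Eight of ten or more of the steps of this step's class keep within 5 points of its median; allow for as much on a next step of the class; less far the more downhill that next step is. For steps of this kind the more reliable ωB97M-V/def2-TZVP puts the reaction energy about 10 kcal/mol lower than B3LYP-D3(BJ)/def2-SVP does, which would make it about -50 kcal/mol for this step. At ωB97M-V/def2-TZVP the median reaction energy for this step's class would be about -44 kcal/mol in place of -33.6 kcal/mol.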